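A: Start with what is drawn: `CCC[C@H:9]([CH:7]=[CH2:6])[N+:4](C)(C)[O-:1]`. C9 carries a propyl chain, one hydrogen, the nitrogen N4 and C7, and C7 is doubly bonded to the terminal carbon C6. N4 bears two methyl groups and the oxygen O1, with a formal plus charge on N4 and a formal minus charge on O1.

B: Which bonds must change?

A: The reaction as drawn is `CCC[C@H:9]([CH:7]=[CH2:6])[N+:4](C)(C)[O-:1]>>CCC/[CH:9]=[CH:7]\[CH2:6][O:1][N:4](C)C`. C6-O1 forms and C9-N4 breaks. C7-C9 rises to a double bond, and C6-C7 drops to a single bond.

B: Then where is the fork?

A: Both paths change the same bonds. The fork lies in the geometry of the new double bond. The Z-alkene path ends in `CCC/[CH:9]=[CH:7]\[CH2:6][O:1][N:4](C)C`, and the E-alkene path ends in `CCC/[CH:9]=[CH:7]/[CH2:6][O:1][N:4](C)C`. The E-alkene path is drawn from `[CH2:6]=[CH:7][C@H:9](CCC)[N+:4](C)(C)[O-:1]`, with the opposite configuration at C9. The two reactant drawings are mirror images, and either enantiomer can take either path.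

B: What would one read into that from the structures alone?

A: The forecaster reasoned that the propyl group on C9 would decide the geometry of the new double bond. It reasoned that on the way to the E-alkene the chain would sit pseudo-equatorial, pointing away from the two methyl groups on N4. It reasoned that on the way to the Z-alkene the chain would have to lie pseudo-axial, in contact with those methyl groups.

B: And the electronics of the two paths?

A: The forecaster argued that the two paths would share identical electronics. It judged that the difference would come down to the conformational penalty alone. It reasoned that only the first methylene of the unbranched chain would come close to the ring.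

B: What would that mean for the barriers?

A: The forecaster expected that the E-alkene path would have the lower barrier. It reasoned that the penalty would set the size of the gap between the two barriers. The setting, unless another is named: electronic energy, ωB97M-V/def2-TZVP//B3LYP-D3(BJ)/def2-SVP, the gas phase, with a barrier measured from the reactant at its lowest located minimum. The blind forecast that the E-alkene path would have the lower barrier holds: the barrier in electronic energy above the reactant at its lowest located minimum at ωB97M-V/def2-TZVP//B3LYP-D3(BJ)/def2-SVP in the gas phase on the E-alkene path, 21.1 kcal/mol, is lower than that on the Z-alkene path, 24.8 kcal/mol. On the size of the gap, the blind forecast of 2.0 kcal/mol for the gap by which the E-alkene path would lie below the other, both barriers taken in electronic energy above the reactant at its lowest located minimum at ωB97M-V/def2-TZVP//B3LYP-D3(BJ)/def2-SVP in the gas phase, came out 1.7 kcal/mol too small, which counts as a hit.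

B: Give me the gap from the calculation on its own.

A: In the calculation, the barrier in electronic energy above the reactant at its lowest located minimum at ωB97M-V/def2-TZVP//B3LYP-D3(BJ)/def2-SVP in the gas phase of the E-alkene path lies 3.7 kcal/mol below that of the Z-alkene path. The E-alkene path is favoured over the Z-alkene path, of the paths computed.

B: And the products at the far end of each path?

A: The reaction energy in electronic energy between the reactant and the product, each at its lowest located minimum at ωB97M-V/def2-TZVP//B3LYP-D3(BJ)/def2-SVP in the gas phase on the Z-alkene path, -11.9 kcal/mol, and that on the E-alkene path, -12.9 kcal/mol, are about the same.

B: What do the energies from the geometry step give?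

A: The barrier in electronic energy above the reactant at its lowest located minimum at B3LYP-D3(BJ)/def2-SVP in the gas phase on the Z-alkene path, 13.6 kcal/mol, is higher than that on the E-alkene path, 10.5 kcal/mol.

B: Then to the transition states. What do the two changing bonds look like there?

A: One note on terms: charges are IAO charges and bond orders are Wiberg bond orders in the IAO basis, at B3LYP-D3(BJ)/def2-SVP. On the Z-alkene path the saddle point has 2.24 Å for C6-O1 and 2.22 Å for C9-N4 at the Z-alkene transition state. The optimised E-alkene saddle point has 2.26 Å for C6-O1 and 2.13 Å for C9-N4 at the E-alkene transition state.

B: Where do these points sit along their paths?

A: The transition state is central in both paths.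

B: And which of the two bonds has come further in each?

A: At the Z-alkene transition state, C6-O1 is less advanced than C9-N4, and C9-N4 is further along than C6-O1 at the E-alkene transition state.

B: What do the two paths share at that point?

A: The two paths are about the same in the C6-O1 distance, the charge on C6, the charge on C9, the charge on N4 and the charge on O1, all at the transition state.

B: And what sets them apart?

A: The contrast lies in the bond to N4: C9-N4 at the E-alkene transition state, 2.13 Å, is shorter than that bond at the Z-alkene transition state, 2.22 Å.

B: Does the C9-N4 distance go along with the barrier here?

A: In this pair the lower barrier in electronic energy above the reactant at its lowest located minimum at ωB97M-V/def2-TZVP//B3LYP-D3(BJ)/def2-SVP in the gas phase goes with the shorter C9-N4 distance at the transition state.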